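`FC(F)(F)c1ccc([N:8]=[N+:6]=[N-:7])cc1.N#C[CH:9]=[CH2:2]`

Let us put the bonds on the board. N8-C2 forms, and N7-C9 forms. Those are the two new bonds, and everything else on the board serves them.

The partners are the azide `FC(F)(F)c1ccc([N:8]=[N+:6]=[N-:7])cc1` and the alkene `N#C[CH:9]=[CH2:2]`. In the azide, N8 is the nitrogen attached to the aryl ring, N6 is the central nitrogen with the formal positive charge, and N7 is the terminal nitrogen with the formal negative charge. The aryl ring carries a trifluoromethyl group opposite to N8. In the alkene, C2 is the methylene end and C9 bears the cyano group. The product is `N#C[C@H:9]1[N:7]=[N:6][N:8](c2ccc(C(F)(F)F)cc2)[CH2:2]1`, a ring of five atoms as drawn: N8, N6, N7, C9 and C2. In that drawing C2-C9 drops to a single bond, and N8-N6 drops to a single bond as well. The aryl nitrogen ends up next to the methylene carbon, and the terminal nitrogen next to the carbon with the cyano group.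

What do we want to know? How high is the barrier? Where on the path does the transition state lie? Does the path have one stage or several? And where does each of the two new bonds reach the midpoint of its change?

We need two conventions, then we walk. For the bonds, bond orders are Wiberg bond orders in the IAO basis. For the energies, barriers are counted from the complex of the two partners; unless something else is named they are given in electronic energy, in the gas phase, at B3LYP-D3(BJ)/def2-SVP.

We start at the reactant end and look at the two gaps, nitrogen to carbon, on either side of the forming ring: at 4% of the stretch of the path in which the bonds change the electronic energy at B3LYP-D3(BJ)/def2-SVP in the gas phase is 9.2 kcal/mol above the complex of the two partners, with N8-C2 at 2.46 Å (bond order 0.08), N7-C9 at 2.71 Å (0.04).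

Next we look for the top. In the calculation, the transition state comes at 48% of the stretch of the path in which the bonds change. By the calculation's own criterion, judged by how far the bond changes have come, the transition state is early. The reacting atoms there form a ring of five atoms. The height of the saddle point comes out as a 19.3 kcal/mol barrier in electronic energy above the complex of the two partners at B3LYP-D3(BJ)/def2-SVP in the gas phase. On the same geometry, a single point with the second functional gives a 23.3 kcal/mol barrier in electronic energy above the complex of the two partners at ωB97M-V/def2-TZVP//B3LYP-D3(BJ)/def2-SVP in the gas phase.

Now the question of the stages: the path runs in one stage.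

Then the two new bonds, each taken by itself. For the bond at the aryl nitrogen, N8-C2 reaches half of its change at 54% of the stretch of the path in which the bonds change. For the bond at the terminal nitrogen, N7-C9 reaches half of its change at 60% of that stretch.

What remains is the product end. We look again at the same two distances, and at where the energy now stands relative to our zero: at 97% of the stretch of the path in which the bonds change the electronic energy at B3LYP-D3(BJ)/def2-SVP in the gas phase is 7.9 kcal/mol below the complex of the two partners, with N8-C2 at 1.53 Å (bond order 0.92), N7-C9 at 1.66 Å (0.86).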